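The step joins `Cl[C:2]1=[CH:6][CH:8]=[CH:4]C1` and `O=C1C=CC(=O)[CH:5]=[C:3]1Cl` to give `O=C1C=CC(=O)[C@H:5]2[C@@H:4]3C[C@@:2](Cl)([CH:6]=[CH:8]3)[C@@:3]12Cl`. Read as drawn, C2 of the five-membered ring carries a chlorine, while C4 at the other end of the conjugated chain carries only hydrogen; C6 and C8 lie between them. On the second molecule, C3 carries a chlorine and sits next to one carbonyl carbon, and C5 carries hydrogen and sits next to the other carbonyl carbon. C2-C3 forms and C4-C5 forms. C6-C8 rises to a double bond, while C2-C6, C8-C4 and C3-C5 each drop to a single bond. At the transition state the reacting atoms make a ring of six, in the endo arrangement. In the product both C2 and C3 are carbons without hydrogen, each bearing chlorine, and they are bonded to one another.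

The forecaster reasoned that two carbonyl groups and a chlorine on the reacting alkene should make the addition easy. It reasoned that a cyclic diene would react readily because its ends are already set for bonding. Against this, the forecaster argued that the two chlorine-bearing carbons meeting at one new bond would push the barrier up, and that the same contact would take away some of the energy released. The forecaster expected a clearly negative reaction energy, since two pi bonds would be traded for two sigma bonds.

For the energies a convention is needed: what follows is electronic energy at ωB97M-V/def2-TZVP on geometries from B3LYP-D3(BJ)/def2-SVP in the gas phase wherever nothing else is named, with each barrier counted from the separated molecules. For the saddle point, the calculation arrives at a barrier in electronic energy above the separated molecules at ωB97M-V/def2-TZVP//B3LYP-D3(BJ)/def2-SVP in the gas phase that comes to 10.6 kcal/mol. On the height of the climb, the blind forecast of 14.0 kcal/mol for the barrier in electronic energy above the separated molecules at ωB97M-V/def2-TZVP//B3LYP-D3(BJ)/def2-SVP in the gas phase came out 3.4 kcal/mol too high. The product side is described by a reaction energy in electronic energy between the separate, relaxed molecules of the two sides at ωB97M-V/def2-TZVP//B3LYP-D3(BJ)/def2-SVP in the gas phase that comes to -26.5 kcal/mol. The blind forecast of -22.0 kcal/mol for the reaction energy in electronic energy between the separate, relaxed molecules of the two sides at ωB97M-V/def2-TZVP//B3LYP-D3(BJ)/def2-SVP in the gas phase came out 4.5 kcal/mol too high.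

The starting point of the count is the next variable. The two partners form a complex ahead of the saddle point, and from there one obtains a barrier in electronic energy above the complex of the two partners at ωB97M-V/def2-TZVP//B3LYP-D3(BJ)/def2-SVP in the gas phase that comes to 18.0 kcal/mol. At the geometry's own level, counted from the complex of the two partners the barrier in electronic energy at B3LYP-D3(BJ)/def2-SVP in the gas phase is 11.4 kcal/mol higher than counted from the separated molecules. The depth of the complex is no sharp number here: in a double-zeta basis close partners borrow each other's basis functions, and that lowers both the complex and the transition state by a few kcal/mol against the separated molecules.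

The level of theory can be varied on fixed geometries: with the saddle point and the minima on both sides kept as optimised at B3LYP-D3(BJ)/def2-SVP, the barrier in electronic energy above the separated molecules in the gas phase comes to 4.3 kcal/mol at B3LYP-D3(BJ)/def2-SVP, 5.4 kcal/mol at PBE0-D3(BJ)/def2-TZVP, 10.5 kcal/mol at ωB97X-D/6-311+G(d,p), 14.0 kcal/mol at ωB97X-D/def2-TZVP and 10.6 kcal/mol at ωB97M-V/def2-TZVP. Expressed as shifts, in electronic energy in the gas phase, the change from B3LYP-D3(BJ)/def2-SVP to PBE0-D3(BJ)/def2-TZVP//B3LYP-D3(BJ)/def2-SVP raises the barrier, counted from the separated molecules, by 1.2 kcal/mol, and in electronic energy in the gas phase, the change from B3LYP-D3(BJ)/def2-SVP to ωB97X-D/6-311+G(d,p)//B3LYP-D3(BJ)/def2-SVP raises the barrier, counted from the separated molecules, by 6.2 kcal/mol. With the other basis set, in electronic energy in the gas phase, the change from B3LYP-D3(BJ)/def2-SVP to ωB97X-D/def2-TZVP//B3LYP-D3(BJ)/def2-SVP raises the barrier, counted from the separated molecules, by 9.8 kcal/mol.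

The medium comes at the end. For acetonitrile, going from the gas phase to a conductor-like polarizable continuum model of acetonitrile at B3LYP-D3(BJ)/def2-SVP, in electronic energy, lowers the barrier, counted from the separated molecules, by 2.0 kcal/mol, whereas going from the gas phase to the SMD (solvation model based on density) continuum model of acetonitrile at B3LYP-D3(BJ)/def2-SVP, in electronic energy, moves the barrier, counted from the separated molecules, by 0.2 kcal/mol, which counts as about the same. For toluene, going from the gas phase to a conductor-like polarizable continuum model of toluene at B3LYP-D3(BJ)/def2-SVP, in electronic energy, moves the barrier, counted from the separated molecules, by 1.0 kcal/mol, which counts as about the same, and going from the gas phase to the SMD (solvation model based on density) continuum model of toluene at B3LYP-D3(BJ)/def2-SVP, in electronic energy, raises the barrier, counted from the separated molecules, by 1.3 kcal/mol.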